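`[H]/[O+]=[C-:1]\[NH:5][C:9](N)=O`

The forecaster thought first of a shift of a carbamoyl group from nitrogen to carbon. The forecaster pictured the reactant as a carbene at C1, and it reasoned that the neighbouring oxygen and nitrogen lone pairs would feed the empty orbital there.

What do the drawn structures say? The reactant is `[H]/[O+]=[C-:1]\[NH:5][C:9](N)=O` and the product is `[H]/[N:5]=[C:1](\O)[C:9](N)=O`. In the reactant C9, the carbon of the amide group, is bonded to N5, and N5 is bonded to C1. In the product C9 is bonded to C1. So C9-C1 forms and C9-N5 breaks. C1-N5 rises to a double bond, and the bond from C1 to oxygen, drawn double in the reactant, drops to a single bond. The three reacting atoms make a ring of three atoms at the transition state.

How high did the forecaster expect the barrier to be? The forecaster reasoned that a vacant orbital on C1 should make such a shift easy in general. It reasoned that two donor atoms would make this carbene unusually stable. The forecaster argued that C9-N5 should be stiffened by its link to the carbonyl group, and it thought that the group would have to turn out of that link to reach C1. The forecaster concluded that both factors would put the barrier above that of a simple alkyl carbene.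

Where did the forecaster expect the transition state to lie? The forecaster judged the product to be the more stable side by a wide margin, so it expected an early transition state. C9-C1 was expected to be long there, and C9-N5 was expected to be stretched only a little from its amide value.

The energies are electronic energies at B3LYP-D3/TZVP in the gas phase, each side as the set optimised it: the energies and the saddle point come from the RGD1 data set, which assigned the saddle point to this reaction with a trained classifier and reports no path followed from it at a DFT level. Ours are the bond orders (Wiberg, IAO basis) and the IAO charges, at B3LYP-D3(BJ)/def2-SVP on the set's geometries.

What does the saddle point look like at the forming bond? The optimised structure has C9-C1 measuring 1.76 Å at the transition state. The forecast of 2.05 Å for C9-C1 came out 0.29 Å too long.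

And at the breaking bond? The same structure shows C9-N5 measuring 1.71 Å. On this distance, the forecast of 1.60 Å for C9-N5 came out 0.11 Å too short, which counts as a hit.

How strong are the three bonds of the ring there? The analysis assigns a C9-C1 bond order of 0.53, a C9-N5 bond order of 0.52 and a C1-N5 bond order of 1.54.

How far has each bond come? In shares of the change, C9-C1 has made 58% of its change in bond order, and C9-N5 has made 48% of its change in bond order. Over both, the two forming and breaking bonds have made 53% of their change in bond order on average. As to the position of the saddle point: the blind forecast that the transition state would be early does not hold: the transition state is central.

What do the two sides differ by in energy? The calculation finds a reaction energy of -34.5 kcal/mol. For the back reaction there is a reverse barrier above the product that comes to 76.7 kcal/mol.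

How high is the climb in the forward direction? The computed energies give a barrier of 42.2 kcal/mol above the reactant. Here the blind forecast of 29.0 kcal/mol for the barrier came out 13.2 kcal/mol too low.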